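Which bonds have to be made and broken in `C/[N:8]=[C:6](\C(F)(F)F)[O:2][c:7]1ccc(C2CC2)cc1>>C[N:8]([C:6](C(F)(F)F)=[O:2])[c:7]1ccc(C2CC2)cc1`? C7-N8 has to form and C7-O2 has to break.

As drawn, from left to right, this step is a Chapman rearrangement.

What is the starting molecule? It is an imidate, built around C6, which carries three groups. N8 is joined to C6 by a double bond and O2 by a single bond, and the third group on C6 is a trifluoromethyl group. N8 has a methyl group as its other substituent.

What stands on the far side of O2? O2 links C6 to C7, and C7 is a carbon of a benzene ring. C7 carries no hydrogen: its neighbours are O2 and two ring carbons. Across that ring from C7 stands a cyclopropyl group.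

How do the reacting atoms connect? C7, O2, C6 and N8 stand in a chain, in that order. The new bond C7-N8 joins the two ends of that chain, and C7-O2 is the link in it that is lost.

What happens to the two bonds in between? O2-C6 rises to a double bond. C6-N8 drops to a single bond.

What is new in the product? It is an amide. N8 bears three single bonds, to the methyl group, to C6 and to C7, and O2 is a carbonyl oxygen bound to C6 alone. The cyclopropyl group and the trifluoromethyl group stand on the same carbons on both sides.

Both barriers are electronic energies in the gas phase, counted from the reactant at its lowest located minimum, on geometries from B3LYP-D3(BJ)/def2-SVP. 45.1 kcal/mol at B3LYP/def2-SVP, 44.5 kcal/mol at B3LYP-D3(BJ)/def2-SVP: this step's barrier moves by -0.6 kcal/mol between the two. Its class, 102 steps computed alike, has a median of -0.3 kcal/mol for that change, with eight of ten from -1.2 kcal/mol to +0.2 kcal/mol: this step lies inside that span. A small median move, -0.3 kcal/mol: on a next step of this class computed alike allow for 0.9 kcal/mol around the barrier at B3LYP/def2-SVP with the median added: so near the sum came to the barrier at B3LYP-D3(BJ)/def2-SVP in eight of ten or more of these steps. Held against this step: the sum, 44.8 kcal/mol, lies 0.3 kcal/mol from the barrier at B3LYP-D3(BJ)/def2-SVP, 44.5 kcal/mol: inside the allowance.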